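The alcohol `[CH3:6][OH:9]` carries three hydrogens and a hydroxyl group on C6. In the imine `C[C:8](C)=[N:7]CC(C)C`, two methyl groups sit on C8 and an isobutyl group sits on N7. H6 is one of the hydrogens on C6, and H9 is the hydroxyl hydrogen on O9. The whole reaction, with the reacting atoms labelled, is `[CH3:6][OH:9].CC(C)C[N:7]=[C:8](C)C>>[CH2:6]=[O:9].CC(C)C[NH:7][CH:8](C)C`. As drawn, from left to right, this step is an uncatalysed transfer of two hydrogens from an alcohol to an imine. Two bonds form, H6-C8 and H9-N7, and two break, H6-C6 and O9-H9. C6-O9 rises to a double bond, and C8-N7 drops to a single bond.

From the structures one would expect H9 to travel between the two heteroatoms as a proton. H6 should travel between the two carbons as a hydride. The forecaster reasoned that the two methyl groups would make C8 a weaker electrophile. The forecaster argued that C6 would release a poorly stabilised hydride for want of donor groups. The forecaster expected both features to push the barrier up. Breaking two strong bonds at once should also be demanding. Proton motion between O9 and N7 should be easy and should lead the hydride transfer. The forecaster reasoned that a roughly thermoneutral reaction would place the transition state midway along the path. A single concerted stage should result, and no intermediate should appear.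

For the numbers that come next, energies are given in electronic energy at B3LYP-D3(BJ)/def2-SVP in the gas phase, unless something else is named, and a barrier is counted from the complex of the two partners. Bond orders are Wiberg bond orders in the IAO basis. The atoms to watch along the path are H6 and H9, and in the calculation 24% into the stretch of the path in which the bonds change, the electronic energy at B3LYP-D3(BJ)/def2-SVP in the gas phase stands at 28.3 kcal/mol above the complex of the two partners; H6-C8 is 1.73 Å long (bond order 0.13), H9-N7 is 1.27 Å long (0.43), H6-C6 is 1.16 Å long (0.81), O9-H9 is 1.22 Å long (0.46).

In what sequence do the bonds to H9 and H6 change? The blind forecast that H9-N7 would change before H6-C6 along the path holds: along the path H9-N7 changes before H6-C6. Along the path O9-H9 changes before H6-C6. And how do the two new bonds compare? Along the path H6-C8 lags behind H9-N7. At which point of the stretch does each of the new bonds stand at its midpoint? H9-N7 is half changed at 27% of the stretch of the path in which the bonds change, whereas H6-C8 is half changed at 46% of that stretch.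

Where does the transition state lie? The transition state lies at 38% of that stretch. The blind forecast that the transition state would be central holds: judged by how far the bond changes have come at the transition state, 54% on average (under 40% early, over 60% late), the transition state is central; the per cent of the stretch says where it lies on the way, which is another measure. How high is this saddle point? The calculation gives a 38.4 kcal/mol barrier in electronic energy above the complex of the two partners at ωB97M-V/def2-TZVP//B3LYP-D3(BJ)/def2-SVP in the gas phase. Along the path itself the climb comes to a 33.4 kcal/mol barrier in electronic energy above the complex of the two partners at B3LYP-D3(BJ)/def2-SVP in the gas phase. The blind forecast of 48.0 kcal/mol for the barrier in electronic energy above the complex of the two partners at B3LYP-D3(BJ)/def2-SVP in the gas phase was 14.6 kcal/mol too high. On the shape of the path, the blind forecast that the path would run in one stage holds: along the path the bonds change in one stage.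

Attention now turns to C8 and N7: 96% into the stretch of the path in which the bonds change, the electronic energy at B3LYP-D3(BJ)/def2-SVP in the gas phase stands at 16.1 kcal/mol above the complex of the two partners; H6-C8 is 1.13 Å long (bond order 0.83), H9-N7 is 1.02 Å long (0.88), H6-C6 is 1.84 Å long (0.08), O9-H9 is 1.99 Å long (0.03). The point at 96% of that stretch is not the path's end: its energy stands 6.3 kcal/mol above the minimum at the product end of the path. The step has a 9.8 kcal/mol reaction energy in electronic energy between the minima at the two ends of the path at B3LYP-D3(BJ)/def2-SVP in the gas phase.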